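Notes on this one: `[H]/[N:1]=[CH:4]/[C:2](C)=[CH:9]\C.O[CH3:3]>>C[CH:9](/[C:2](C)=[CH:4]\[NH2:1])[CH2:3]O`. Sorted by what happens to the bonds, this step stands with steps that start from two molecules, from a public data set, recomputed alike, in which likewise a carbon-carbon bond forms, a hydrogen-nitrogen bond forms, a carbon-hydrogen bond breaks, a carbon-carbon single bond becomes a double bond, a carbon-carbon double bond becomes a single bond and a carbon-nitrogen double bond becomes a single bond. In the steps of one class the same bonds change and the same ones share an atom; the members have at most 9 non-hydrogen atoms.

C9-C3 and N1-H3 have to be made, and C3-H3 has to be broken. On top of those, N1-C4 drops to a single bond, C2-C4 rises to a double bond and C9-C2 drops to a single bond. The two molecules are an unsaturated imine and methanol. In the imine, N1 carries one hydrogen and is double-bonded to C4; C4 carries one hydrogen and is joined to C2. C2 bears a methyl group and is double-bonded to C9, and C9 carries one hydrogen and a methyl group. In methanol, C3 bears the hydroxyl group and three hydrogens, and H3 is one of those three. The chain of the imine runs N1, C4, C2, C9, and the two bonds being made end on its two terminal atoms. At the saddle point the reacting atoms form a ring of six atoms: N1, C4, C2, C9, C3 and H3. New in the product, an enamine that is also an alcohol: C9 now bears a hydroxymethyl group beside its methyl group and its hydrogen, and C4 bears an amino group.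

On geometries from B3LYP-D3(BJ)/def2-SVP throughout: electronic energies in the gas phase, with barriers from the separated molecules. Between M06-2X/def2-TZVP and ωB97M-V/def2-TZVP this step's barrier moves by +0.7 kcal/mol: from 53.3 kcal/mol to 54.0 kcal/mol. The 51 steps of its class computed alike show +0.7 kcal/mol in the median for that change, eight of ten between -0.1 kcal/mol and +1.1 kcal/mol: this step lies inside that span. The class's median move, +0.7 kcal/mol, is smaller than the allowance, so it is the allowance that counts; the barrier at ωB97M-V/def2-TZVP of a next step computed alike is estimated by its barrier at M06-2X/def2-TZVP with the class's median added, give or take 0.8 kcal/mol: in the class itself that held for eight of ten or more of the steps. If nothing is added, this step's barrier at M06-2X/def2-TZVP is 0.7 kcal/mol off the one at ωB97M-V/def2-TZVP; the class's median added gives a sum of 54.0 kcal/mol, 0.0 kcal/mol away: within the allowance. The 51 steps counted include this step.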